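Question: how high is the barrier of the rearrangement `CN(C)[C:1](=[CH2:9])[O:6][CH2:3]/[CH:4]=[CH:8]/C=O>>CN(C)[C:1]([CH2:9][C@H:8](C=O)[CH:4]=[CH2:3])=[O:6]`, and by what do the possible answers differ from one another?

Read the structures as drawn. In `[CH2:9]=[C:1]([O:6][CH2:3]/[CH:4]=[CH:8]/C=O)N(C)C` the carbon C1 bears a dimethylamino group, the methylene carbon C9 and the oxygen O6. O6 is joined to the methylene carbon C3, C3 to C4, and C4 to C8, which bears a formyl group. In the step C9-C8 forms and O6-C3 breaks. C1-O6 rises to a double bond and C3-C4 rises to a double bond. C9-C1 drops to a single bond and C4-C8 drops to a single bond. The product `[CH2:3]=[CH:4][C@@H:8](C=O)[CH2:9][C:1](=[O:6])N(C)C` is an amide with a vinyl group and a formyl group on C8. At the transition state the reacting atoms form a ring of six atoms, in a boat shape, with the formyl group's carbonyl s-cis to the C4-C8 bond.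

The forecaster reasoned that the amino group would push electron density toward C9 and, mistakenly, that the formyl group would make C8 electrophilic (the electrophilic end of that alkene is the β carbon, C4), which on that premise should ease the making of the new bond. It reasoned that a boat should cost more than a chair, and it expected the s-cis arrangement to add a further penalty. The forecaster expected a strong release of energy from the new amide carbonyl, and it thought that the lost conjugation of the aldehyde would offset some of this.

Now the convention: what follows is electronic energy at ωB97M-V/def2-TZVP on geometries from B3LYP-D3(BJ)/def2-SVP in the gas phase wherever nothing else is named, with each barrier counted from the reactant at its lowest located minimum. For this saddle point the calculation gives a 28.7 kcal/mol barrier in electronic energy above the reactant at its lowest located minimum at ωB97M-V/def2-TZVP//B3LYP-D3(BJ)/def2-SVP in the gas phase. The blind forecast of 26.0 kcal/mol for the barrier in electronic energy above the reactant at its lowest located minimum at ωB97M-V/def2-TZVP//B3LYP-D3(BJ)/def2-SVP in the gas phase lies 2.7 kcal/mol under the calculated value. The energy of the whole step is a -30.6 kcal/mol reaction energy in electronic energy between the separate, relaxed molecules of the two sides at ωB97M-V/def2-TZVP//B3LYP-D3(BJ)/def2-SVP in the gas phase. On that quantity, the blind forecast of -22.0 kcal/mol for the reaction energy in electronic energy between the separate, relaxed molecules of the two sides at ωB97M-V/def2-TZVP//B3LYP-D3(BJ)/def2-SVP in the gas phase lies 8.6 kcal/mol over the calculated value.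

Next comes the level of theory: with the saddle point and the minima on both sides kept as optimised at B3LYP-D3(BJ)/def2-SVP, the barrier in electronic energy above the reactant at its lowest located minimum in the gas phase comes to 21.0 kcal/mol at B3LYP-D3(BJ)/def2-SVP, 24.8 kcal/mol at B3LYP/6-31G(d), 24.4 kcal/mol at PBE0-D3(BJ)/def2-SVP, 27.5 kcal/mol at ωB97X-D/6-311+G(d,p) and 28.7 kcal/mol at ωB97M-V/def2-TZVP. Against the geometry's own level, going from B3LYP-D3(BJ)/def2-SVP to B3LYP/6-31G(d)//B3LYP-D3(BJ)/def2-SVP, in electronic energy in the gas phase, raises the barrier, counted from the reactant at its lowest located minimum, by 3.8 kcal/mol. Likewise, going from B3LYP-D3(BJ)/def2-SVP to PBE0-D3(BJ)/def2-SVP//B3LYP-D3(BJ)/def2-SVP, in electronic energy in the gas phase, raises the barrier, counted from the reactant at its lowest located minimum, by 3.4 kcal/mol. Finally among the levels, going from B3LYP-D3(BJ)/def2-SVP to ωB97X-D/6-311+G(d,p)//B3LYP-D3(BJ)/def2-SVP, in electronic energy in the gas phase, raises the barrier, counted from the reactant at its lowest located minimum, by 6.5 kcal/mol.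

The medium remains. For toluene, going from the gas phase to a conductor-like polarizable continuum model of toluene at B3LYP-D3(BJ)/def2-SVP, in electronic energy, moves the barrier, counted from the reactant at its lowest located minimum, by 0.3 kcal/mol, which counts as about the same, and going from the gas phase to the SMD (solvation model based on density) continuum model of toluene at B3LYP-D3(BJ)/def2-SVP, in electronic energy, moves the barrier, counted from the reactant at its lowest located minimum, by 0.4 kcal/mol, which counts as about the same. For acetonitrile, going from the gas phase to a conductor-like polarizable continuum model of acetonitrile at B3LYP-D3(BJ)/def2-SVP, in electronic energy, moves the barrier, counted from the reactant at its lowest located minimum, by 0.6 kcal/mol, which counts as about the same, and going from the gas phase to the SMD (solvation model based on density) continuum model of acetonitrile at B3LYP-D3(BJ)/def2-SVP, in electronic energy, raises the barrier, counted from the reactant at its lowest located minimum, by 1.2 kcal/mol.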